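`[BH3-:5][NH3+:9].C[C:7](C)=[N:2]c1cccc(F)c1>>[BH2:5][NH2:9].C[CH:7](C)[NH:2]c1cccc(F)c1`

`[BH3-:5][NH3+:9].CC[N:2]=[C:7](C)C>>[BH2:5][NH2:9].CC[NH:2][CH:7](C)C`

Read from left to right, both reactions drawn here are of one class: each is a transfer of two hydrogens from an amine borane to an imine.

The single change between the two structures is the group on N2 of the imine: a 3-fluorophenyl group in the 3-fluorophenyl member, an ethyl group in the ethyl member. In the 3-fluorophenyl member, N2 is bonded directly to a six-membered benzene ring, and fluorine sits on the ring carbon meta to the carbon bearing N2. In the ethyl member, N2 is bonded to a methylene carbon, which carries a methyl group. The remainder of the imine is the same in both members: C7 carries two methyl groups and is doubly bonded to N2. The amine borane is also the same molecule in both: B5 is bonded to N9, boron bears three hydrogens, including H5, and nitrogen bears three hydrogens, including H9. Boron has a formal negative charge and nitrogen a formal positive charge. In both reactions, H9-N9 and B5-H5 break, while H9-N2 and H5-C7 form. C7-N2 drops to a single bond. The varied group therefore stands directly on a reacting atom, N2. The products are a neutral molecule with two hydrogens on each of B5 and N9, and a secondary amine in which N2 bears the former H9 and C7 bears the former H5.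

The geometries come from B3LYP-D3(BJ)/def2-SVP for both levels; either member's barrier starts from the separated molecules; a gap is called only where it is larger than 1.0 kcal/mol; the kind of energy and the medium stay the same throughout: electronic energy, in the gas phase.

For the 3-fluorophenyl member the barrier at B3LYP-D3(BJ)/def2-SVP is 5.3 kcal/mol, for the ethyl member it is 3.6 kcal/mol: the two lie 1.7 kcal/mol apart, and the ethyl member has the lower barrier.

The 3-fluorophenyl member's barrier stands at 10.2 kcal/mol and the ethyl member's at 8.1 kcal/mol at B3LYP-D3(BJ)/def2-TZVP; between the two lies a gap of 2.1 kcal/mol, the ethyl member being the lower.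

Going from B3LYP-D3(BJ)/def2-SVP to B3LYP-D3(BJ)/def2-TZVP, the barrier of the 3-fluorophenyl member moves by +4.9 kcal/mol, that of the ethyl member by +4.5 kcal/mol; the gap between the two, counted as the ethyl member's barrier less the 3-fluorophenyl member's, changes from -1.7 kcal/mol to -2.1 kcal/mol, by 0.4 kcal/mol.

With 77 pairs of 79 reactions of this class counted, the sizes of the moves have these medians: 4.7 kcal/mol for a barrier, 0.4 kcal/mol for a gap; for eight of ten gaps the move is 0.9 kcal/mol or less; counted over the 45 pairs whose gap is called at B3LYP-D3(BJ)/def2-SVP: the same order at B3LYP-D3(BJ)/def2-TZVP in 36, the other order in none, too close to call in 9; this pair is one of those counted.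

Turning to a further pair of the class, the gap at B3LYP-D3(BJ)/def2-TZVP is estimated as the gap at B3LYP-D3(BJ)/def2-SVP, plus or minus 0.9 kcal/mol in eight cases of ten; against a gap's 0.4 kcal/mol, a barrier's own median move is 4.7 kcal/mol: twice as much or more; the 0.9 kcal/mol comes from the spread of the gaps' moves and holds nothing of the error of either level.

The gap of this pair moves by 0.4 kcal/mol, which lies within the 0.9 kcal/mol of eight in ten; and the order stands: the lower barrier is the ethyl member's at B3LYP-D3(BJ)/def2-SVP and at B3LYP-D3(BJ)/def2-TZVP.

How often such an estimate holds was counted on some computed cases of the class; for further cases it may hold less often.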